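Exam question: in the step `C[CH2:1][CH:6](COC(N)(N)O)[OH:8]>>NC(N)(O)OC[CH:6]=[O:8].C[CH3:1]`, which bonds change, and what margin belongs on an estimate for a further step of its class?

The ring of reacting atoms at the saddle point holds four atoms, C1, C6, O8 and H8, and every bond that changes joins two neighbours in it. The steps classed with this one are steps that start from one molecule, taken from two public data sets and computed anew; they share one pattern of bonds with it: a carbon-hydrogen bond forms, a carbon-carbon bond breaks, a hydrogen-oxygen bond breaks and a carbon-oxygen single bond becomes a double bond. The class takes in which changing bonds share an atom and leaves out all else in a structure; in size the members go up to 10 non-hydrogen atoms.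

The reactant `C[CH2:1][CH:6]([OH:8])COC(N)(N)O` is one open-chain molecule, a secondary alcohol with no formal charge. C6 is its carbinol carbon and bears four groups: the hydroxyl group made up of O8 and H8, one hydrogen, an ethyl group joined through C1, and a methylene group. C1 is the methylene carbon of that ethyl group and carries a methyl group and two hydrogens beside its bond to C6. The methylene group on C6 leads to an ether oxygen, and that oxygen is joined to a carbon carrying two amino groups and a hydroxyl group.

The C6-C1 bond breaks, and the ethyl group separates from C6. The O8-H8 bond breaks, and the C1-H8 bond forms, which places H8 on carbon in place of oxygen. The C6-O8 bond rises to a double bond. One molecule gives two. What is new in the products is the carbonyl group of C6 and O8 and the bond C1-H8. In `NC(N)(O)OC[CH:6]=[O:8]`, an aldehyde, C6 bears the double-bonded O8, one hydrogen and the methylene group; in `C[CH3:1]`, ethane, C1 bears the methyl group and three hydrogens.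

Measured from the minimum at the reactant end of the path, the two barriers share one level, B3LYP-D3(BJ)/def2-SVP, which also gave geometries and harmonic frequencies; the gas counts as ideal, 1 atm, 298.15 K; in this class one molecule passes through the saddle point. To reach a free energy of activation the electronic barrier is corrected for zero-point energy, for thermal enthalpy and, through minus the temperature times its change, for entropy. -4.6 kcal/mol: that is the correction of this step, whose barrier is 85.8 kcal/mol in electronic energy and 81.2 kcal/mol in free energy. 191 steps of the class are counted: their median correction is -5.2 kcal/mol, and four of five run from -6.4 kcal/mol to -3.9 kcal/mol; this step's correction lies inside that range. To estimate a further step of this class, take 5.2 kcal/mol off its electronic barrier and expect to be within 1.3 kcal/mol, as for at least four in five counted steps. Applied here the rule yields 80.6 kcal/mol, the calculation 81.2 kcal/mol; that leaves 0.6 kcal/mol, which is inside the margin.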